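Which ways can this nitrone add to this nitroalkene, and how high is each barrier?

Let us begin with what the drawings tell us. The nitrone is `C[C:7]1=[N+:4]([O-:1])CCC1`. Its five-membered ring holds N4 and C7, joined by a double bond. N4 carries O1 with a negative formal charge, and C7 bears a methyl group. The reacting ends of this molecule are therefore C7 and O1. The alkene is `C/[CH:3]=[CH:6]/[N+](=O)[O-]`. C6 bears the nitro group, C3 bears a methyl group, and those two groups stand trans across the double bond.

Each nitrone end must find one alkene carbon, and that can happen in two ways. One pairing joins C7 to C6 and O1 to C3: `C[C:7]1=[N+:4]([O-:1])CCC1.C/[CH:3]=[CH:6]/[N+](=O)[O-]>>C[C@:7]12CCC[N:4]1[O:1][C@@H:3](C)[C@@H:6]2[N+](=O)[O-]`. The other pairing joins C7 to C3 and O1 to C6: `C[C:7]1=[N+:4]([O-:1])CCC1.C/[CH:3]=[CH:6]/[N+](=O)[O-]>>C[C@@:7]12CCC[N:4]1[O:1][C@@H:6]([N+](=O)[O-])[C@@H:3]2C`. In the former, the nitro-bearing carbon ends up bonded to carbon; in the latter, to oxygen. Two bonds form on every path. C7-N4 drops to a single bond, and C6-C3 drops to a single bond as well. Each pairing also comes in an exo and an endo form, named with the nitro group as reference, and that makes four paths.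

What would one expect from the structures alone? The forecaster reasoned that O1 would be the nucleophilic end of the nitrone. It reasoned that C3 would be the more electrophilic alkene carbon because negative charge could then build up next to the nitro group. The forecaster expected that O1 would bond to C3 and C7 to C6. That pairing should also keep the methyl on C7 away from the methyl on C3. The forecaster argued that the other pairing would put the two methyl groups on adjacent carbons and would join the less electrophilic carbon to O1, so both of its paths should lie higher. A nitro group close to the forming ring and N4 should gain favourable electrostatic contact, so endo should edge out exo within each pairing. The forecaster judged that this endo preference would count for less than the penalty of the other pairing.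

Energies are given in electronic energy at ωB97M-V/def2-TZVP//B3LYP-D3(BJ)/def2-SVP in the gas phase and a barrier is counted from the separated molecules, unless something else is named. The blind forecast that the barriers would rise in the order the endo nitro-bearing carbon at carbon path, the exo nitro-bearing carbon at carbon path, the endo nitro-bearing carbon at oxygen path and the exo nitro-bearing carbon at oxygen path holds as far as the calculation tells them apart: in rising order of the barrier in electronic energy above the separated molecules at ωB97M-V/def2-TZVP//B3LYP-D3(BJ)/def2-SVP in the gas phase: the endo nitro-bearing carbon at carbon path, 0.7 kcal/mol; the exo nitro-bearing carbon at carbon path, 6.8 kcal/mol; the endo nitro-bearing carbon at oxygen path, 12.7 kcal/mol, and the exo nitro-bearing carbon at oxygen path, 13.4 kcal/mol, about the same.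

Within the pair at carbon, the endo nitro-bearing carbon at carbon path is favoured over the exo nitro-bearing carbon at carbon path, of the paths computed, and the barrier in electronic energy above the separated molecules at ωB97M-V/def2-TZVP//B3LYP-D3(BJ)/def2-SVP in the gas phase of the endo nitro-bearing carbon at carbon path lies 6.1 kcal/mol below that of the exo nitro-bearing carbon at carbon path. Across the two pairings, the barrier in electronic energy above the separated molecules at ωB97M-V/def2-TZVP//B3LYP-D3(BJ)/def2-SVP in the gas phase of the endo nitro-bearing carbon at oxygen path lies 12.0 kcal/mol above that of the endo nitro-bearing carbon at carbon path. Turning from the barriers to the products, in rising order of the reaction energy in electronic energy between the separate, relaxed molecules of the two sides at ωB97M-V/def2-TZVP//B3LYP-D3(BJ)/def2-SVP in the gas phase: the exo nitro-bearing carbon at oxygen path, -31.3 kcal/mol, and the exo nitro-bearing carbon at carbon path, -31.1 kcal/mol, and the endo nitro-bearing carbon at carbon path, -30.8 kcal/mol, and the endo nitro-bearing carbon at oxygen path, -30.3 kcal/mol, about the same.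

Now we can look inside the transition states. Charges are IAO charges and bond orders are Wiberg bond orders in the IAO basis, at B3LYP-D3(BJ)/def2-SVP. The transition state is central in all four paths.

Take the two new bonds on each path, beginning with the pair at carbon. C7-C6 stands at 32% of its change in bond order at the transition state of the exo nitro-bearing carbon at carbon path, while O1-C3 stands at 57% of its change in bond order. O1-C3 is further along than C7-C6 at the transition state of the exo nitro-bearing carbon at carbon path. C7-C6 stands at 28% of its change in bond order at the transition state of the endo nitro-bearing carbon at carbon path, while O1-C3 stands at 62% of its change in bond order. At the transition state of the endo nitro-bearing carbon at carbon path, C7-C6 is less advanced than O1-C3.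

The pair at oxygen comes next. C7-C3 stands at 51% of its change in bond order at the transition state of the exo nitro-bearing carbon at oxygen path, while O1-C6 stands at 35% of its change in bond order. At the transition state of the exo nitro-bearing carbon at oxygen path, O1-C6 is less advanced than C7-C3. C7-C3 stands at 53% of its change in bond order at the transition state of the endo nitro-bearing carbon at oxygen path, while O1-C6 stands at 31% of its change in bond order. At the transition state of the endo nitro-bearing carbon at oxygen path, C7-C3 is further along than O1-C6.

Now for the nitrone carbon itself: in rising order of the charge on C7 at the transition state: the endo nitro-bearing carbon at oxygen path, 0.11 e, and the exo nitro-bearing carbon at oxygen path, 0.12 e, about the same; the endo nitro-bearing carbon at carbon path, 0.17 e, and the exo nitro-bearing carbon at carbon path, 0.17 e, about the same.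

Does the charge on C7 at the transition state go along with the barrier here?

Among the four paths, in every pair that differs in both, the lower barrier in electronic energy above the separated molecules at ωB97M-V/def2-TZVP//B3LYP-D3(BJ)/def2-SVP in the gas phase goes with the more positive charge on C7 at the transition state; in one further pair the barrier differs though that charge does not.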